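As drawn in `C=[CH:7]C.[H]/N=[C:5](/C)[N:8](C)N>>C=[C:7](C)[N:8](C)N.[H]/N=[CH:5]/C`, C7 carries a doubly bonded methylene group, a methyl group and H7; C5 carries a methyl group, an imine nitrogen and N8; and N8 carries a methyl group and an amino group. The steps classed with this one are steps that start from two molecules, taken from a public data set and computed anew; they share one pattern of bonds with it: a carbon-hydrogen bond forms, a carbon-nitrogen bond forms, a carbon-hydrogen bond breaks and a carbon-nitrogen bond breaks. Of a structure only the changing bonds, and which of them have an atom in common, decide on membership; 9 non-hydrogen atoms is the largest member's size. The hydrocarbon `C=[CH:7]C` is propene, with C7 as its central alkene carbon and H7 as the one hydrogen on that carbon. In `[H]/N=[C:5](/C)[N:8](C)N`, C5 is the carbon of a carbon-nitrogen double bond, and N8 is the inner nitrogen of a nitrogen-nitrogen single bond, joined to C5 on its other side. Four bonds change in the same step: C7-H7 breaks, N8-C5 breaks, C5-H7 forms and N8-C7 forms. At the saddle point C5, H7, C7 and N8 form a ring of four atoms. The new N8-C7 bond gives `C=[C:7](C)[N:8](C)N`, where the alkene carbon C7 now bears the hydrazine nitrogen N8. The new C5-H7 bond gives ethanimine, `[H]/N=[CH:5]/C`, where the imine carbon C5 now bears the former H7. Barriers from the separated molecules, in electronic energy, in the gas phase, on geometries optimised at B3LYP-D3(BJ)/def2-SVP. -9.1 kcal/mol: by so much this step's barrier moves from B3LYP/def2-SVP, 93.4 kcal/mol, to B3LYP-D3(BJ)/def2-SVP, 84.3 kcal/mol. That move has a median of -6.4 kcal/mol in its class (60 steps computed alike) and runs from -8.8 kcal/mol to -4.9 kcal/mol in eight of ten: this step lies under the lower end of that span. The barrier at B3LYP-D3(BJ)/def2-SVP of a next step computed alike is estimated by its barrier at B3LYP/def2-SVP with the class's median added, give or take 2.4 kcal/mol: of the steps counted, eight of ten or more bear that out. If nothing is added, this step's barrier at B3LYP/def2-SVP is 9.1 kcal/mol off the one at B3LYP-D3(BJ)/def2-SVP; the class's median added gives a sum of 87.0 kcal/mol, 2.7 kcal/mol away: outside the allowance. This step is one of the 60 steps counted.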